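I start at the reactant end, with the two partners as drawn and every bond still in its drawn place: `CC[N-:6]/[N+:7](C)=[N:2]/C.C[C:8]#[CH:5]>>CC[N:6]1[N:7](C)[N:2](C)[CH:5]=[C:8]1C`. As drawn, from left to right, this step is a 1,3-dipolar cycloaddition of an azimine to an alkyne.

I read the left partner, `CC[N-:6]/[N+:7](C)=[N:2]/C`, atom by atom. N6 carries the ethyl group and the negative charge. N7 stands in the middle of the chain, carries a methyl group and the positive charge, and is double-bonded to N2. N2 carries a methyl group of its own. That makes a chain of three nitrogens with N6 and N2 at its ends.

Now the right partner, `C[C:8]#[CH:5]`. C8 carries the methyl group, C5 carries the hydrogen, and a triple bond joins them. I match the ends. N2 meets C5 and N6 meets C8. So N2-C5 forms and N6-C8 forms, and those are the two new bonds. The hydrogen stays on C5 and the methyl group stays on C8.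

The product is `CC[N:6]1[N:7](C)[N:2](C)[CH:5]=[C:8]1C`. It holds a ring of five atoms: N6, N7, N2, C5 and C8. N2-N7 drops to a single bond. C5-C8 is a double bond in that ring.

That settles the drawing. Now the energies and the bonds along the path, and I need the terms. The bond orders are of Wiberg's kind, in the IAO basis. Energies are given in electronic energy at B3LYP-D3(BJ)/def2-SVP in the gas phase, unless something else is named, and a barrier is counted from the complex of the two partners.

I watch two atom pairs throughout, N2 with C5 and N6 with C8. I take them near the start of the stretch. 3% into the stretch of the path in which the bonds change, the electronic energy at B3LYP-D3(BJ)/def2-SVP in the gas phase stands at 9.7 kcal/mol above the complex of the two partners; N2-C5 is 2.56 Å long (bond order 0.07), N6-C8 is 2.67 Å long (0.05). The path runs in one stage.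

How high is the climb? The computed climb comes out as a 17.1 kcal/mol barrier in electronic energy above the complex of the two partners at B3LYP-D3(BJ)/def2-SVP in the gas phase. Right beside it stands a 20.0 kcal/mol barrier in electronic energy above the complex of the two partners at ωB97M-V/def2-TZVP//B3LYP-D3(BJ)/def2-SVP in the gas phase.

Where does the transition state lie? The transition state lies at 42% of the stretch of the path in which the bonds change.

How far have the bond changes come there? Judged by how far the bond changes have come at the transition state, 30% on average (under 40% early, over 60% late), the transition state is early; the per cent of the stretch says where it lies on the way, which is another measure.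

What do N2-C5 and N6-C8 look like at that place? 42% into the stretch of the path in which the bonds change, the electronic energy at B3LYP-D3(BJ)/def2-SVP in the gas phase stands at 17.1 kcal/mol above the complex of the two partners; N2-C5 is 2.09 Å long (bond order 0.35), N6-C8 is 2.25 Å long (0.29).

At 42% of that stretch the path is not yet at its end: the energy there lies 63.0 kcal/mol above the minimum at the product end of the path. The calculation gives a reaction energy in electronic energy between the minima at the two ends of the path at B3LYP-D3(BJ)/def2-SVP in the gas phase that comes to -45.9 kcal/mol.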